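You asked: how high is the barrier in `c1ncccc1CNC(CNC(/[CH:9]=[CH:1]/c1cccc2c1cccc2)=O)=O.[CH:7]1=[CH:2]C[CH:4]=[CH:6]1>>[CH:7]1=[CH:6][C@@H:4]2C[C@H:2]1[C@H:9](C(=O)NCC(=O)NCc1cccnc1)[C@H:1]2c1cccc2c1cccc2`, and how long are the forming bonds at its transition state?

On seeing these structures, the forecaster thought that the substrate would not be strongly activated. It reasoned that the amide would be only a modest acceptor, since its nitrogen would donate into the carbonyl group. The forecaster was shown the drawings, the bonds that change, the method and the questions, and no number.

Let us read the drawing together. In the substrate, C9 and C1 are joined by the double bond. C9 carries the amide carbonyl group and C1 carries the naphthyl group. In the cyclopentadiene, C4 and C2 are the outer carbons of the diene, and C6 and C7 sit between them. In the product, C1-C4 and C9-C2 are new bonds. There C6-C7 has risen to a double bond, and C9-C1, C4-C6 and C7-C2 have dropped to single bonds.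

The forecaster reasoned that the conjugation between the naphthyl group, the alkene and the amide would be partly given up at the saddle point. It judged that the peri hydrogen of the naphthyl group would get in the way near C1 and C4. The cyclopentadiene should be a very reactive diene, but the forecaster concluded that these factors would place the barrier above that of a simple acrylamide. It assumed that the attraction between the bound partners would do nothing to help the barrier.

For the geometry, the forecaster pictured unequal forming bonds at the saddle point. It reasoned that the naphthyl group would stabilize developing radical or charge character on C1. It thought that the weak polarization by the amide would not override this. It concluded that C9-C2 would be the shorter forming bond and that C1-C4 would be the longer.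

Now we can turn to the calculation.

The reaction is a Diels-Alder reaction.

The neural network potential OrbMol v2 gave structures and energies. The potential approximates ωB97M-V with def2-TZVPD. Energies and geometries both carry a correction from a small network taught on related steps at the potential's target DFT level.

Values are gas-phase electronic energy, counted from the partners' complex.

The calculation gives this step a barrier of 19.5 kcal/mol. The blind forecast of 23.0 kcal/mol for the barrier turned out 3.5 kcal/mol too high. The step as a whole carries a -19.7 kcal/mol reaction energy between the path's two minima. Just one starting conformer and arrangement of the partners was followed.

Next come the bonds themselves. Wiberg bond orders and charges come from GFN2-xTB. The saddle point has C1-C4 with a bond order of 0.33 in the transition structure and C9-C2 with a bond order of 0.32. In the alkene of the substrate it has C9-C1 with a bond order of 1.43. In the ring of the cyclopentadiene it has C4-C6 with a bond order of 1.46, C7-C2 with a bond order of 1.44 and C6-C7 with a bond order of 1.41.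

Now for the lengths you asked about. The product has C1-C4 of length 1.58 Å at the path's product end and a C9-C2 distance of 1.57 Å in the path's last minimum. The computed saddle point shows C1-C4 of length 2.20 Å. The guess of 2.31 Å for C1-C4 was 0.11 Å too long. The other forming bond appears with C9-C2 of length 2.19 Å in the transition structure. The guess of 2.14 Å for C9-C2 ended up 0.05 Å too short. The carbonyl group on the alkene lies under the diene (endo), and the other approach is not told here.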